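The forecaster thought at once of the four-membered lactone ring in `CC[C@@:2]1(c2ccccc2OC)[CH2:4][C:3](=O)[O:7]1>>CC[C:2](c1ccccc1OC)=[O:7].O=[C:3]=[CH2:4]`. As drawn, from left to right, this step is a [2+2] cycloreversion of a beta-lactone to a ketene and a carbonyl compound. The ring is closed through C2, O7, C3 and C4. C2 carries an ethyl group and an ortho-methoxyphenyl group, and C3 is the carbonyl carbon of the lactone. Two bonds break, C4-C2 and O7-C3. On the right, C2-O7 is drawn as the double bond of the carbonyl compound, and C4-C3 as the carbon-carbon double bond of ketene.

The forecaster reasoned that ketene was a high-energy fragment, and it expected the transition state to lie toward the products. The forecaster reasoned that C2 would be able to bear a large share of positive charge once C4-C2 stretched. The aryl ring and the oxygen lone pairs should both feed that center. C4 was expected to become the methylene carbon of an enolate-like unit, with the C3 carbonyl taking up the negative charge. The forecaster concluded that C4-C2 would be the bond most broken at the transition state, and that it would be quite long. The O7-C3 bond should lag behind because it would have to cleave against the resistance of an ester-type bond, and it should be only partly stretched. The forecaster reasoned that the cationic character at C2 would ease the barrier, but that no nucleophilic or thermal assistance would be there to ease it further.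

The calculation starts from the shape of the path. The path has a single stage, and the saddle point on it has a single imaginary frequency of 314i cm-1. The lactone enters with C4-C2 measuring 1.55 Å at the reactant end of the path, and the saddle point has C4-C2 measuring 2.45 Å at the transition state. The forecast of 2.25 Å for C4-C2 is 0.20 Å shorter than the calculated value. The acyl carbon-oxygen bond is the other length to look at: the optimised structures have O7-C3 measuring 1.37 Å at the reactant end of the path and O7-C3 measuring 1.57 Å at the transition state. The forecast of 1.85 Å for O7-C3 is 0.28 Å longer than the calculated value.

Lengths alone leave open how much of each bond remains. By bond order is meant the Wiberg bond order in the IAO basis, by charge the IAO charge. The saddle point has a C4-C2 bond order of 0.28 at the transition state and an O7-C3 bond order of 0.65. The two remaining ring bonds stand at a C4-C3 bond order of 1.36 and a C2-O7 bond order of 1.24. C4-C2 has covered 71% of the way to its product bond order, and O7-C3 has covered 38% of the way to its product bond order. On average the two breaking bonds stand at 54% of their change in bond order, and the calculation adds a synchronicity of 0.70 at the transition state. On the look of the saddle point as a whole, the blind forecast that the transition state would be late does not hold: the transition state is central. Along the path O7-C3 lags behind C4-C2. The motion across the saddle point tells the same from another side: C4-C2 makes up 56% of the stretching of the two breaking bonds in the imaginary mode, and O7-C3 makes up 44% of the stretching of the two breaking bonds in the imaginary mode.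

The energies come at the end of the account. Unless something else is named, an energy here is a free energy (low modes after Grimme, 1 atm) at B3LYP-D3(BJ)/def2-SVP in the gas phase, and a barrier is counted from the reactant at its lowest located minimum. For the two sides of the reaction, the calculation has a reaction energy in free energy (low modes after Grimme, 1 atm) between the separate, relaxed molecules of the two sides at B3LYP-D3(BJ)/def2-SVP in the gas phase that comes to 10.7 kcal/mol. Three other functionals then give their climbs on the same structures. The first of them yields a barrier in free energy (low modes after Grimme, 1 atm) above the reactant at its lowest located minimum at M06-2X/6-31G(d)//B3LYP-D3(BJ)/def2-SVP in the gas phase that comes to 54.8 kcal/mol. Beside it stands a barrier in free energy (low modes after Grimme, 1 atm) above the reactant at its lowest located minimum at ωB97X-D/def2-SVP//B3LYP-D3(BJ)/def2-SVP in the gas phase that comes to 56.4 kcal/mol. The third entry is a barrier in free energy (low modes after Grimme, 1 atm) above the reactant at its lowest located minimum at PBE0-D3(BJ)/def2-TZVP//B3LYP-D3(BJ)/def2-SVP in the gas phase that comes to 49.6 kcal/mol. Four continuum models come in next. Going from the gas phase to a conductor-like polarizable continuum model of acetonitrile at B3LYP-D3(BJ)/def2-SVP, in electronic energy, lowers the barrier, counted from the reactant at its lowest located minimum, by 1.8 kcal/mol. In the same way, going from the gas phase to the SMD (solvation model based on density) continuum model of acetonitrile at B3LYP-D3(BJ)/def2-SVP, in electronic energy, lowers the barrier, counted from the reactant at its lowest located minimum, by 1.3 kcal/mol. Next, going from the gas phase to a conductor-like polarizable continuum model of toluene at B3LYP-D3(BJ)/def2-SVP, in electronic energy, moves the barrier, counted from the reactant at its lowest located minimum, by 0.8 kcal/mol, which counts as about the same. Likewise, going from the gas phase to the SMD (solvation model based on density) continuum model of toluene at B3LYP-D3(BJ)/def2-SVP, in electronic energy, moves the barrier, counted from the reactant at its lowest located minimum, by 0.4 kcal/mol, which counts as about the same. The remaining climb belongs to the functional that supplied the structures, and there the calculation arrives at a barrier in free energy (low modes after Grimme, 1 atm) above the reactant at its lowest located minimum at B3LYP-D3(BJ)/def2-SVP in the gas phase that comes to 46.0 kcal/mol. The blind forecast of 44.0 kcal/mol for the barrier in free energy (low modes after Grimme, 1 atm) above the reactant at its lowest located minimum at B3LYP-D3(BJ)/def2-SVP in the gas phase lies 2.0 kcal/mol under the calculated value and counts as a hit.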